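Start at the reactant end of the path, where both molecules are still whole as drawn. On one side stands the aryl azide `FC(F)(F)c1cccc([N:2]=[N+:4]=[N-:3])c1`; on the other, the alkyne `CO[C:8]#[CH:5]`. In the azide, N2 carries the benzene ring, N4 is the middle nitrogen with the formal positive charge, and N3 is the terminal nitrogen with the formal negative charge. The benzene ring also carries a trifluoromethyl group, meta to the azide. In the alkyne, C8 carries the methoxy group and C5 carries the terminal hydrogen, with the triple bond C8-C5 between them.

The whole step is drawn as `FC(F)(F)c1cccc([N:2]=[N+:4]=[N-:3])c1.CO[C:8]#[CH:5]>>CO[c:8]1[n:2](-c2cccc(C(F)(F)F)c2)[n:4][n:3][cH:5]1`. As drawn, from left to right, this step is a 1,3-dipolar cycloaddition of an azide to an alkyne.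

Reading the right-hand side atom by atom, N2 is bonded to C8 and N3 to C5, so the aryl group and the methoxy group stand on neighbouring ring atoms. Two bonds form: N2-C8 and N3-C5. The product `CO[c:8]1[cH:5][n:3][n:4][n:2]1-c1cccc(C(F)(F)F)c1` holds a five-membered ring of three nitrogens and two carbons, and C5 keeps its hydrogen. Three things matter to anyone planning this reaction: the height of the climb, the place of its top on the path, and the energy between the two ends.

What follows is electronic energy at B3LYP-D3(BJ)/def2-SVP in the gas phase, with each barrier counted from the complex of the two partners, wherever nothing else is named. Bond orders are Wiberg bond orders in the IAO basis.

Take the pairs N2 with C8 and N3 with C5, the atoms that are bonded on the right-hand side. How long are these contacts near the start of the stretch, and where does the energy stand there? 2% into the stretch of the path in which the bonds change, the electronic energy at B3LYP-D3(BJ)/def2-SVP in the gas phase stands at 14.3 kcal/mol above the complex of the two partners; N2-C8 is 2.42 Å long (bond order 0.07), N3-C5 is 2.57 Å long (0.06).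

At the transition state the reacting atoms N2, N4, N3, C5 and C8 form a ring of five atoms. How high is that transition state? The calculation gives a 20.0 kcal/mol barrier in electronic energy above the complex of the two partners at B3LYP-D3(BJ)/def2-SVP in the gas phase. Beside it stands a 24.0 kcal/mol barrier in electronic energy above the complex of the two partners at ωB97M-V/def2-TZVP//B3LYP-D3(BJ)/def2-SVP in the gas phase.

And where on the path does it lie? 30% of the stretch of the path in which the bonds change lies before the transition state. How far have the bond changes come at that point? Judged by how far the bond changes have come at the transition state, 21% on average (under 40% early, over 60% late), the transition state is early; the per cent of the stretch says where it lies on the way, which is another measure. Along the path the bonds change in one stage.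

Past the transition state, what has become of N2-C8 and N3-C5? 49% into the stretch of the path in which the bonds change, the electronic energy at B3LYP-D3(BJ)/def2-SVP in the gas phase stands at 13.9 kcal/mol above the complex of the two partners; N2-C8 is 2.03 Å long (bond order 0.47), N3-C5 is 1.94 Å long (0.59).

The point at 49% of that stretch is not the path's end: its energy stands 82.8 kcal/mol above the minimum at the product end of the path. The step as a whole comes to a reaction energy of -68.9 kcal/mol in electronic energy between the minima at the two ends of the path at B3LYP-D3(BJ)/def2-SVP in the gas phase.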